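`CC(=O)OC[C:4]1=[CH:9][N:8](C(C)=O)[CH2:5]1`

Structures first. The reactant holds a four-membered ring made of N8, C5, C4 and C9. N8 carries an acetyl group as its third substituent. C5, next to it, is a ring methylene with two hydrogens. C9, on the other side of N8, has one hydrogen. C4 sits between C5 and C9 and carries the side arm, a methylene tied through oxygen to an acetate group. The ring's double bond runs between C4 and C9.

Written out, the step is `CC(=O)OC[C:4]1=[CH:9][N:8](C(C)=O)[CH2:5]1>>CC(=O)OC[C:4](/[CH:9]=[N:8]/C(C)=O)=[CH2:5]`. The step drawn here, read from left to right, is a ring opening of N-acyl-2-azetines to N-acyl-1-azadienes.

Now read across the arrow. N8-C5 breaks, so the ring opens and the four former ring atoms make a chain: C5, C4, C9, N8. N8-C9 rises to a double bond. C4-C5 rises to a double bond. C9-C4 drops to a single bond. The acetyl group stays on N8 and the side arm stays on C4, with C5 now a terminal methylene. The acetate at the end of the arm looks the same on both sides of the arrow, and so does the acetyl group itself.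

Unless something else is named, barriers are counted from the minimum at the reactant end of the path and given in electronic energy, in the gas phase, at B3LYP-D3(BJ)/def2-SVP. The bond orders are of Wiberg's kind, in the IAO basis and the charges are IAO charges. Three things to pin down: how high the barrier is, where the transition state lies, and how far N8-C5 has come there. The path has a single stage.

Watch N8-C5, the one bond that breaks: 1% of the way along the stretch of the path in which the bonds change, the electronic energy at B3LYP-D3(BJ)/def2-SVP in the gas phase lies 11.0 kcal/mol above the minimum at the reactant end of the path; N8-C5 measures 1.61 Å (bond order 0.91). Back to N8 and C5: 50% of the way along that stretch, the energy lies at 35.3 kcal/mol; N8-C5 measures 2.04 Å (bond order 0.60).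

In the calculation, the point at 50% of that stretch is not the path's end: its energy stands 43.6 kcal/mol above the minimum at the product end of the path. The step has a -8.3 kcal/mol reaction energy between the minima at the two ends of the path, in electronic energy at B3LYP-D3(BJ)/def2-SVP in the gas phase.

Where does the transition state lie? The transition state comes at 56% of the stretch of the path in which the bonds change. And where does N8-C5 reach half of its change? N8-C5 reaches half of its change at 56% of that stretch. How far has the bond change come at the transition state? Judged by how far the bond change has come at the transition state, 49% (under 40% early, over 60% late), the transition state is central; the per cent of the stretch says where it lies on the way, which is another measure.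

How high is the barrier? The calculation gives the step a 35.6 kcal/mol barrier above the minimum at the reactant end of the path, in electronic energy at B3LYP-D3(BJ)/def2-SVP in the gas phase. Beside it stands a 37.0 kcal/mol barrier above the minimum at the reactant end of the path, in electronic energy at ωB97M-V/def2-TZVP//B3LYP-D3(BJ)/def2-SVP in the gas phase.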